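`Clc1cccc([N:2]=[N+:9]=[N-:5])c1.O=C1OC[CH:6]=[CH:7]1`

Five atoms make up the ring in which the bonds change: N2, N9 and N5 of the azide, and C6 and C7 of the carbon-carbon double bond in its partner. The reaction as drawn is `Clc1cccc([N:2]=[N+:9]=[N-:5])c1.O=C1OC[CH:6]=[CH:7]1>>O=C1OC[C@H:6]2[N:2](c3cccc(Cl)c3)[N:9]=[N:5][C@@H:7]12`. The step drawn here, read from left to right, is a 1,3-dipolar cycloaddition of an azide to an alkene.

Start with what the drawing tells a chemist. On the left, N2 carries the chlorophenyl ring, N9 is the middle nitrogen and N5 is the terminal one. In the other molecule, C7 is bonded to the carbonyl carbon of a five-membered ring. C6 is bonded to the ring's methylene carbon, which leads on to the ring oxygen.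

Two bonds form, N2-C6 and N5-C7. C6-C7 drops to a single bond, and so does N2-N9. The nitrogen with the chlorophenyl ring thus ends up on the carbon that has no bond to the carbonyl group, and the terminal nitrogen on the carbon that has one.

On the right, a new five-membered ring holds all three nitrogens and shares C6-C7 with the old ring. N2 has three single bonds there, to the chlorophenyl ring, to C6 and to N9. N9 and N5 are joined by a double bond, and C6 and C7 each carry one hydrogen.

That much comes from the drawing, and the rest comes from the calculation. The setting, unless another is named: electronic energy, B3LYP-D3(BJ)/def2-SVP, the gas phase, with a barrier measured from the complex of the two partners. The bond orders are of Wiberg's kind, in the IAO basis and the charges are IAO charges.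

Where on the path does the transition state lie? The transition state comes at 47% of the stretch of the path in which the bonds change. The two bonds to look at are N2-C6 and N5-C7: the point at 47% of the stretch of the path in which the bonds change has an electronic energy at B3LYP-D3(BJ)/def2-SVP in the gas phase of 22.0 kcal/mol above the complex of the two partners, with 2.07 Å for N2-C6 (bond order 0.37), 2.13 Å for N5-C7 (0.37).

How high is the barrier? The calculation gives a 22.0 kcal/mol barrier above the complex of the two partners, in electronic energy at B3LYP-D3(BJ)/def2-SVP in the gas phase. Beside it stands a 25.4 kcal/mol barrier above the complex of the two partners, in electronic energy at ωB97M-V/def2-TZVP//B3LYP-D3(BJ)/def2-SVP in the gas phase.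

How far have the two new bonds come at the transition state? At the transition state the two forming bonds stand, on average, at 38% of their change in bond order; under 40% counts as early and over 60% as late, so it is early; the per cent of the stretch measures something else, the place on the way. At the transition state, N2-C6 and N5-C7 are about equally far along.

Do N2-C6 and N5-C7 change together, or one after the other? Along the path N2-C6 and N5-C7 change together. N2-C6 reaches half of its change at 56% of the stretch of the path in which the bonds change, and N5-C7 reaches half of its change at 57% of that stretch. The path has a single stage.

Now look again at N2-C6 and N5-C7: the point at 98% of the stretch of the path in which the bonds change has an electronic energy at B3LYP-D3(BJ)/def2-SVP in the gas phase of 6.3 kcal/mol below the complex of the two partners, with 1.56 Å for N2-C6 (bond order 0.90), 1.57 Å for N5-C7 (0.92). The path goes on beyond the point at 98% of that stretch: the energy there is still 7.7 kcal/mol above the minimum at the product end of the path. The step has a reaction energy that comes to -14.0 kcal/mol between the minima at the two ends of the path, in electronic energy at B3LYP-D3(BJ)/def2-SVP in the gas phase.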